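Let us take this one slowly, and you start, as always, with what is drawn. The reactant is `F[C:5]([CH2:3][O:8][CH:4]=[CH2:9])=[CH2:6]`. Look at what sits on the reacting atoms. C5 carries a fluorine and is doubly bonded to the methylene end C6. C5 is also joined to the methylene carbon C3, and C3 hangs on the oxygen O8. On the other side of O8 you find a vinyl group, made of C4 and the methylene end C9. The fluorine is the only substituent on the chain apart from hydrogen, and it sits on C5.

Now the product, `F[C:5](=[CH2:3])[CH2:6][CH2:9][CH:4]=[O:8]`. What has happened? Compare the two drawings atom by atom. C9-C6 forms. O8-C3 breaks. C4-O8 rises to a double bond, which gives you the aldehyde group at the end of the chain. C3-C5 rises to a double bond as well, so the fluorine still sits on an alkene carbon. C9-C4 drops to a single bond, and C5-C6 drops to a single bond. That makes six bonds that change, and the six atoms C3, C5, C6, C9, C4 and O8 close a ring at the transition state; the calculation finds that ring in a boat shape.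

What is open? Three things. Where on the path does the transition state lie? How far has each of the two sigma bonds come there? And how high is the top?

Two conventions you need for the walk: bond orders are Wiberg bond orders in the IAO basis, and energies are given in electronic energy at B3LYP-D3(BJ)/def2-SVP in the gas phase, unless something else is named, and a barrier is counted from the minimum at the reactant end of the path.

Begin at the reactant end and keep your eye on the two ends C9 and C6 and on the link from O8 to C3. The calculation gives that at 2% of the stretch of the path in which the bonds change the electronic energy at B3LYP-D3(BJ)/def2-SVP in the gas phase is 16.8 kcal/mol above the minimum at the reactant end of the path, with C9-C6 at 2.72 Å (bond order 0.03), O8-C3 at 1.49 Å (0.88).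

Next you go to the top of the profile and look at the same two contacts again. Where is it? The transition state lies at 40% of the stretch of the path in which the bonds change. There, at 40% of the stretch of the path in which the bonds change the electronic energy at B3LYP-D3(BJ)/def2-SVP in the gas phase is 31.3 kcal/mol above the minimum at the reactant end of the path, with C9-C6 at 2.39 Å (bond order 0.30), O8-C3 at 1.93 Å (0.43). Which of the two bonds has come further at this point? O8-C3 is further along than C9-C6 at the transition state. The calculation places the midpoints of the two changes as follows: O8-C3 is half changed at 37% of the stretch of the path in which the bonds change, and C9-C6 is half changed at 55% of that stretch. Is there a resting place anywhere along the way? The path runs in one stage. And how do you class the position of the top? Judged by how far the bond changes have come, the transition state is central.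

How high is it, then? For the path itself the calculation gives a barrier of 31.3 kcal/mol in electronic energy above the minimum at the reactant end of the path at B3LYP-D3(BJ)/def2-SVP in the gas phase. On the same geometry the calculation also gives a barrier of 36.6 kcal/mol in electronic energy above the minimum at the reactant end of the path at ωB97M-V/def2-TZVP//B3LYP-D3(BJ)/def2-SVP in the gas phase.

Last, walk on to the product end and check the new carbon-carbon link and the gap between oxygen and its former partner: the calculation gives that at 98% of the stretch of the path in which the bonds change the electronic energy at B3LYP-D3(BJ)/def2-SVP in the gas phase is 0.0 kcal/mol above the minimum at the reactant end of the path, with C9-C6 at 1.68 Å (bond order 0.91), O8-C3 at 2.42 Å (0.03).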